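Start with the bonds to be made and broken, which carry their atom labels in the drawing: `C[C:1](C)=[CH2:2].N[NH:7][CH3:6]>>C[CH:1](C)[CH3:2].N[N:7]=[CH2:6]`. Two carbon-hydrogen bonds form, a carbon-hydrogen bond breaks, a hydrogen-nitrogen bond breaks, a carbon-nitrogen single bond becomes a double bond and a carbon-carbon double bond becomes a single bond: this pattern the step shares with the other members of its class, steps that start from two molecules, all from a public data set, all recomputed alike. Membership goes by the changing bonds and by which of them share an atom, not by what else the molecules bear; the largest member has 10 non-hydrogen atoms.

One molecule is isobutene. C1 is its inner alkene carbon and carries two methyl groups, and C2 is the methylene end with two hydrogens. The other molecule is methylhydrazine. N7 is the nitrogen that carries the methyl group: it bears C6, H7 and an amino group. C6 is the methyl carbon and bears H6 and two further hydrogens. The hydrogen H6 passes from C6 to C1: H6-C6 breaks and C1-H6 forms. In the same step H7 passes from N7 to C2: H7-N7 breaks and C2-H7 forms. At the saddle point the reacting atoms form a ring of six atoms, with H6 between C6 and C1 and H7 between N7 and C2. C1-C2 drops to a single bond and C6-N7 rises to a double bond. The products are isobutane, where C1 now bears the former H6 and C2 has become a methyl group bearing the former H7, and the hydrazone of formaldehyde, where C6 is a methylene end double-bonded to N7, which now bears no hydrogen.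

Geometries from B3LYP-D3(BJ)/def2-SVP; on them electronic energies in the gas phase, barriers from the separated molecules. At B3LYP-D3(BJ)/def2-SVP this step's barrier is 32.8 kcal/mol, at ωB97M-V/def2-TZVP 44.5 kcal/mol: a move by +11.7 kcal/mol. The 62 steps of its class computed alike show +10.6 kcal/mol in the median for that change, eight of ten between +9.3 kcal/mol and +12.2 kcal/mol: this step lies inside that span. What to allow for on a next step of this class computed alike: 1.6 kcal/mol around the barrier at B3LYP-D3(BJ)/def2-SVP with the class's median added, as in eight of ten or more of these steps. This step's own two misses: 11.7 kcal/mol with nothing added, 1.1 kcal/mol with the median added (43.4 kcal/mol against 44.5 kcal/mol); the second is within the allowance. The 62 steps counted include this step.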